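`C(CC[N:9](Cc1nc(ccc1)C)C[C@H]1Cc2ccccc2CN1)CN.N(C)C([CH2:2][Cl:5])=O`

The bonds in question are N9-C2 and C2-Cl5, labelled in the reaction `C(CC[N:9](Cc1nc(ccc1)C)C[C@H]1Cc2ccccc2CN1)CN.N(C)C([CH2:2][Cl:5])=O>>CNC(=O)[CH2:2][N@@+:9](CCCCN)(Cc1cccc(C)n1)C[C@H]1Cc2ccccc2CN1.[Cl-:5]`. N9-C2 forms and C2-Cl5 breaks. In kind, the step is a substitution of halide by a tertiary amine. The left side holds two partners, the substrate and the chloroacetamide.

In the chloroacetamide, C2 is a methylene bonded to the amide carbonyl carbon and to Cl5. In the substrate, N9 carries three carbon substituents and no hydrogen. One substituent is a four-carbon chain ending in a primary amine. Another is a methylene leading to a methyl-bearing pyridine ring. The third is a methylene leading to a stereocentre in a six-membered ring, which is fused to a benzene ring and holds a secondary amine nitrogen. The substrate thus contains other nitrogen atoms, but this discussion concerns only the step at N9. In the product, N9 bears four carbon substituents and a formal positive charge, and Cl5 is a chloride ion.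

What does the saddle point between these two sides look like? On the reactant side the calculation returns C2-Cl5 at 1.79 Å at the reactant end, and on the product side N9-C2 measuring 1.50 Å at the product end of the path. The saddle point shows N9-C2 measuring 2.03 Å and C2-Cl5 at 2.38 Å at the transition state. What angle do the three reacting atoms make there? The optimised structure has N9-C2-Cl5 at 171° in the transition state.

How far has each bond changed at that point? In this discussion, GFN2-xTB gave both the charges and the Wiberg bond orders. The two bonds show an N9-C2 bond order of 0.39 in the transition structure and a C2-Cl5 bond order of 0.46. Which partner gives electrons? In the calculation, the substrate has given up charge at the saddle point, and the chloroacetamide has taken up charge at the saddle point.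

How high is this saddle point? OrbMol v2 (a neural network potential) gave the energies and structures. The scale is gas-phase electronic energy, from the complex of the two partners, save where noted. For this step the computation finds a 38.6 kcal/mol barrier. One initial conformer underlies the barrier. The potential stands in for ωB97M-V in def2-TZVPD.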